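`N#CC[N+:7](=[CH2:2])[CH-:5][C:4]1=[C:8]([CH3:6])CCCC1`

A cyanomethyl group sits on N7, and a methyl group, C6, sits on the ring carbon C8, in the step as drawn: `N#CC[N+:7](=[CH2:2])[CH-:5][C:4]1=[C:8]([CH3:6])CCCC1>>N#CC[N:7]([CH3:2])/[CH:5]=[C:4]1/CCCC[C:8]1=[CH2:6]`. The step drawn here, read from left to right, is a [1,6] shift of hydrogen from a methyl group, cis to the dipole on the far carbon of the vinyl group, to the methylene end of a vinyl azomethine ylide, giving an N-methyl-1-aminodiene. The reactant on the left carries a formal positive charge on N7 and a formal negative charge on C5, and C2 is a methylene end double-bonded to N7. Its carbocycle is six-membered, and the one carbon-carbon double bond of the drawing lies inside that ring. The chain linking the two carbons that exchange the hydrogen runs C6, C8, C4, C5, N7, C2, six atoms in all. On the product side the new bond is H6-C2, which makes C2 a methyl group on N7. The bond that is gone is H6-C6, which leaves C6 as a terminal methylene on C8. Along the chain, N7-C2 drops to a single bond and C8-C4 drops to a single bond, while C4-C5 rises to a double bond and C6-C8 rises to a double bond. The product is drawn as an uncharged molecule, with both of its carbon-carbon double bonds outside the ring. Its diene runs C5, C4, C8, C6, and N7 stands on the end carbon C5. Throughout this class one molecule becomes another; for both reaction energies the reactant side's energy is taken off the product side's: a difference between the reactant and the product, each at its lowest located minimum; everything here is at B3LYP-D3(BJ)/def2-SVP in the gas phase, the geometries and harmonic frequencies too. This step's reaction energy: -25.5 kcal/mol in electronic energy, -24.0 kcal/mol with zero-point energy; the correction is +1.5 kcal/mol. Every vibration keeps some energy even at absolute zero, its zero-point energy, and the correction is the change of that energy; the number of molecules stays the same, so no free motion is traded for vibration: the correction comes from vibrations that have grown stiffer or softer. Class aside, over 17,607 computed steps in which one molecule becomes another, none larger than 26 non-hydrogen atoms, the corrections centre on a median of 0.0 kcal/mol, with four in five between -0.9 kcal/mol and +1.9 kcal/mol; for any such step of a class not counted here the rule by the count of molecules lets the electronic reaction energy stand as the estimate; margin 1.9 kcal/mol. +1.0 kcal/mol is the median correction of 127 counted steps of this one class; four in five of them lie from +0.6 kcal/mol to +1.6 kcal/mol; this step lies inside that range. With the class known, add 1.0 kcal/mol to a further step's electronic reaction energy to get the one with zero-point energy, with a margin of 0.6 kcal/mol, that range's farthest reach from its median, which covers at least four in five of the counted steps; such a margin covers the correction alone and says nothing of how accurate either reaction energy is; 0.6 kcal/mol on a median correction of 1.0 kcal/mol: more than half: what the class adds for a further step is the direction of the correction more than a number. This step by the count of molecules: -25.5 kcal/mol unchanged, against -24.0 kcal/mol from the calculation, a gap of 1.5 kcal/mol, inside the count's margin of 1.9 kcal/mol. The class's rule on this step: -25.5 kcal/mol plus 1.0 kcal/mol gives -24.5 kcal/mol, which lies 0.5 kcal/mol from the computed -24.0 kcal/mol, inside the class's margin of 0.6 kcal/mol; of the two the class's rule lands nearer.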